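Start with the groups that sit on and next to the reacting atoms in the step as drawn: `Fc1c(F)c(F)c([N:6]=[N+:1]=[N-:4])c(F)c1F.CCN(C)[C:2]#[N:5]>>CCN(C)[c:2]1[n:6](-c2c(F)c(F)c(F)c(F)c2F)[n:1][n:4][n:5]1`.

As drawn, from left to right, this step is a 1,3-dipolar cycloaddition of an organic azide to a cyano group.

What do you have on the left? Two separate molecules. One is pentafluorophenyl azide, a benzene ring with five fluorine atoms whose remaining ring carbon carries the chain of three nitrogens N6, N1 and N4. The pentafluorophenyl group sits on N6, which is one reacting end of that chain. N4 is the other reacting end: a bare terminal nitrogen with a negative formal charge, while N1 in the middle has the positive formal charge. The other molecule is a cyanamide. Its cyano carbon C2 bears an ethylmethylamino group through the amino nitrogen, and N5 is a bare terminal nitrogen.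

And on the right? One molecule, a tetrazole, drawn with no formal charges. Its ring has five atoms, one carbon and four nitrogens, in the sequence C2, N6, N1, N4, N5. Which bonds are new? Two: N6-C2 forms and N4-N5 forms. Which are gone? No pair of bonded atoms comes apart. C2-N5 is a triple bond on the left and a ring bond on the right. N6-N1 and N1-N4 are double bonds on the left and ring bonds on the right. The pentafluorophenyl group on N6 and the ethylmethylamino group on C2 now stand on neighbouring ring atoms.

Both reaction energies are differences between the separate, relaxed molecules of the two sides, product side less reactant side; the geometries, the harmonic frequencies and the energies all come from one level, B3LYP-D3(BJ)/def2-SVP in the gas phase; the class is one in which two molecules become one. The electronic reaction energy of this step, -31.7 kcal/mol, becomes -27.6 kcal/mol with zero-point energy: the correction amounts to +4.1 kcal/mol. Zero-point energy is what vibrations hold even at absolute zero, and the correction is its change from the reactant side to the product side; two molecules end as one, so free motion has turned into further vibrations, and the product side holds more zero-point energy. Class aside, over 30,156 computed steps in which two molecules become one, none larger than 28 non-hydrogen atoms, the corrections have their median at +4.5 kcal/mol; +3.4 kcal/mol to +5.6 kcal/mol holds four in five; without a class to go by, the rule by the count of molecules gives the estimate: the electronic reaction energy plus 4.5 kcal/mol, with a margin of 1.1 kcal/mol. That margin comes from the classes counted, most of them cycloadditions, and holds less often outside them. +4.0 kcal/mol is the median correction of 31 counted steps of this one class; four in five of them lie from +3.8 kcal/mol to +4.3 kcal/mol; the step told here stands inside that range. To estimate the reaction energy with zero-point energy of a further step of this class, add 4.0 kcal/mol to its electronic reaction energy and allow a margin of 0.3 kcal/mol (how far that range reaches from its median: at least four in five of the counted steps stay within that margin); it is the correction's spread that the margin measures: how accurate the reaction energy is at this level is another matter. Worked on this step, the rule by the count of molecules gives -27.2 kcal/mol; the calculation has -27.6 kcal/mol; the two lie 0.4 kcal/mol apart, inside the count's margin of 1.1 kcal/mol. The class's rule on this step: -31.7 kcal/mol plus 4.0 kcal/mol gives -27.7 kcal/mol, which lies 0.1 kcal/mol from the computed -27.6 kcal/mol, inside the class's margin of 0.3 kcal/mol; here the class's rule comes nearer.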